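Here is the reaction on the board, and I want you to read it from the structures alone: `[H]/[N:2]=[C:1](\C)N.C[CH:6](C)[CH2:9]N>>C[C:6](C)=[CH:9]N.C[CH:1](N)[NH2:2]`. The forecaster thought first of the cost: two strong carbon-hydrogen bonds would have to break. Which two, and where do the hydrogens go? Partner A is `C[CH:6](C)[CH2:9]N`, which bears H9, C6, H6 and C9, and partner B is `[H]/[N:2]=[C:1](\C)N`, which bears C1 and N2. Look at partner A and you see a short chain: C9 bears the amino group and two hydrogens, and its neighbour C6 bears two methyl groups and one hydrogen. Look at partner B and you see C1 bearing a methyl group and an amino group, with N2 double-bonded to C1 and carrying one hydrogen. H9-C9 breaks and C1-H9 forms; H6-C6 breaks and N2-H6 forms. C1-N2 drops to a single bond, and C6-C9 rises to a double bond. At the transition state the reacting atoms C1, H9, C9, C6, H6 and N2 form a ring of six atoms.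

What would pay for those two broken bonds? The forecaster reasoned that partner A would get back a conjugated double bond and little else. It judged that saturating partner B would recover less than the bonds cost, and it thought that partner B would also give up the stabilization of its amidine unit. The forecaster concluded that the step should be uphill. The forecaster inferred that a double transfer at that cost should be hard to climb. How would the saddle point look? The forecaster reasoned that an uphill step should put it late, with the breaking bonds stretched and the forming bonds already short. And the two breaking bonds? H9 should travel between two carbons with hydride character, while H6 should travel toward the basic N2 with proton character. The forecaster expected H9-C9 to be the more stretched of the two, and it expected the lone-pair assistance on the nitrogen side to leave H6-C6 less elongated.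

Now to the calculation, and the energies first. The level is ωB97M-V/def2-TZVP//B3LYP-D3(BJ)/def2-SVP in the gas phase and the energies are given in electronic energy, unless something else is named; a barrier is counted from the complex of the two partners. The saddle point of this step has a single imaginary frequency of 1285i cm-1, and along the path the bonds change in one stage. For the whole step you get a reaction energy in electronic energy between the minima at the two ends of the path at ωB97M-V/def2-TZVP//B3LYP-D3(BJ)/def2-SVP in the gas phase that comes to 13.9 kcal/mol. How high is the pass? With the saddle point and the minima on both sides kept as optimised at B3LYP-D3(BJ)/def2-SVP, the barrier in electronic energy above the complex of the two partners in the gas phase comes to 58.6 kcal/mol at B3LYP-D3(BJ)/def2-SVP, 66.6 kcal/mol at M06-2X/def2-TZVP and 67.8 kcal/mol at ωB97M-V/def2-TZVP. The blind forecast of 48.0 kcal/mol for the barrier in electronic energy above the complex of the two partners at ωB97M-V/def2-TZVP//B3LYP-D3(BJ)/def2-SVP in the gas phase lies 19.8 kcal/mol under the calculated value.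

What does it cost to bend the two molecules into that geometry? The electronic distortion energy of partner B at B3LYP-D3(BJ)/def2-SVP in the gas phase, 17.1 kcal/mol, is smaller than that of partner A, 64.2 kcal/mol. Set against this stands an electronic interaction energy of -33.3 kcal/mol between the two distorted partners at the transition state at B3LYP-D3(BJ)/def2-SVP in the gas phase.

Now take the bonds that give up a hydrogen. For the bond to H9, the optimised structures have H9-C9 at 1.10 Å at the reactant end of the path and H9-C9 at 1.30 Å at the transition state. The forecast of 1.45 Å for H9-C9 is 0.15 Å longer than the calculated value. The other breaking bond, on the carbon with the two methyl groups, shows H6-C6 at 1.10 Å at the reactant end of the path and H6-C6 at 1.57 Å at the transition state. The forecast of 1.38 Å for H6-C6 is 0.19 Å shorter than the calculated value. Side by side, H9-C9 at the transition state, 1.30 Å, is shorter than H6-C6, 1.57 Å.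

And the bonds being made? The saddle point has C1-H9 at 1.45 Å at the transition state and N2-H6 at 1.16 Å. Then come C1-H9 at 1.11 Å at the product end of the path and N2-H6 at 1.02 Å.

Lengths are one measure, and the electrons give you another. By bond order is meant the Wiberg bond order in the IAO basis, by charge the IAO charge, at B3LYP-D3(BJ)/def2-SVP. On the breaking side, the bond order of H9-C9 at the transition state, 0.55, is larger than that of H6-C6, 0.28. On the receiving side, the bond order of C1-H9 at the transition state, 0.38, is smaller than that of N2-H6, 0.63. The skeleton of each partner shows C6-C9 with a bond order of 1.26 at the transition state and C1-N2 with a bond order of 1.27. Which way does charge run meanwhile? Partner A has given up 0.09 e of charge at the transition state, and partner B has taken up 0.09 e of charge at the transition state.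

How far has each bond come, then? C1-H9 has covered 41% of the way to its product bond order at the transition state, and H9-C9 has covered 42% of the way to its product bond order. N2-H6 has covered 69% of the way to its product bond order, and H6-C6 has covered 71% of the way to its product bond order. The four forming and breaking bonds have made 56% of their change in bond order on average. And the look of the saddle point? The blind forecast that the transition state would be late does not hold: the saddle point is central.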